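We start from what is drawn: `CO[C:1]([CH:4]=[CH2:6])=[CH2:7].O=C1C=CC(=O)[CH:2]=[C:5]1Br>>CO[C:1]1=[CH:4][CH2:6][C@:5]2(Br)C(=O)C=CC(=O)[C@@H:2]2[CH2:7]1`. A methoxy group sits on C1 of the diene, and C1 is bonded to C4 and C7. In the ring partner a bromine sits on C5 and a hydrogen on C2, and each of these two carbons has a carbonyl carbon as a ring neighbour. C6-C5 and C7-C2 are the new bonds, and a new six-membered ring closes through C1, C4, C6, C5, C2 and C7. C4-C1 rises to a double bond, while C6-C4, C1-C7 and C5-C2 each drop to a single bond.

As drawn, from left to right, this step is a Diels-Alder reaction.

From these structures the forecaster reasoned that the methoxy group pushed electron density to C7. The forecaster reasoned that the carbonyl groups and the bromine left the ring partner strongly electron-poor. The forecaster judged that this match would keep the barrier down. For the overall step it expected two pi bonds to give way to two sigma bonds. It expected a strongly downhill step, with a small cost for the quaternary carbon bearing bromine.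

Now we need a number for the climb. What follows is electronic energy at ωB97M-V/def2-TZVP on geometries from B3LYP-D3(BJ)/def2-SVP in the gas phase wherever nothing else is named, with each barrier counted from the separated molecules. This step's numbers are for its exo transition state. The calculation gives a barrier in electronic energy above the separated molecules at ωB97M-V/def2-TZVP//B3LYP-D3(BJ)/def2-SVP in the gas phase that comes to 16.7 kcal/mol. The blind forecast of 14.0 kcal/mol for the barrier in electronic energy above the separated molecules at ωB97M-V/def2-TZVP//B3LYP-D3(BJ)/def2-SVP in the gas phase came out 2.7 kcal/mol too low.

Let us walk along the kinds of energy. Zero-point energy is the vibrational energy that a molecule keeps even in its lowest vibrational state. With that term included we write a barrier in electronic energy with zero-point energy above the separated molecules at ωB97M-V/def2-TZVP//B3LYP-D3(BJ)/def2-SVP in the gas phase that comes to 18.0 kcal/mol. Enthalpy brings us to a barrier in enthalpy above the separated molecules at ωB97M-V/def2-TZVP//B3LYP-D3(BJ)/def2-SVP in the gas phase that comes to 17.6 kcal/mol. On the free-energy line of the board stands a barrier in free energy (harmonic, 1 atm) above the separated molecules at ωB97M-V/def2-TZVP//B3LYP-D3(BJ)/def2-SVP in the gas phase that comes to 31.6 kcal/mol. The treatment of the low modes gives us a barrier in free energy (low modes after Grimme, 1 atm) above the separated molecules at ωB97M-V/def2-TZVP//B3LYP-D3(BJ)/def2-SVP in the gas phase that comes to 32.3 kcal/mol. Turning to the standard state, we note a barrier in free energy (harmonic, 1 M) above the separated molecules at ωB97M-V/def2-TZVP//B3LYP-D3(BJ)/def2-SVP in the gas phase that comes to 29.7 kcal/mol. With both changes in place we have a barrier in free energy (low modes after Grimme, 1 M) above the separated molecules at ωB97M-V/def2-TZVP//B3LYP-D3(BJ)/def2-SVP in the gas phase that comes to 30.4 kcal/mol.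

Now, where do we count from? Up to now every count starts at the separated molecules. The two partners also form a complex, and from that minimum we read a barrier in electronic energy above the complex of the two partners at ωB97M-V/def2-TZVP//B3LYP-D3(BJ)/def2-SVP in the gas phase that comes to 17.0 kcal/mol. In free energy the same zero gives a barrier in free energy (harmonic, 1 atm) above the complex of the two partners at ωB97M-V/def2-TZVP//B3LYP-D3(BJ)/def2-SVP in the gas phase that comes to 20.6 kcal/mol. How far apart do the two zeros lie? Counted from the complex of the two partners the barrier in electronic energy at B3LYP-D3(BJ)/def2-SVP in the gas phase is 3.5 kcal/mol higher than counted from the separated molecules. The depth of the complex is no sharp number here: in a double-zeta basis close partners borrow each other's basis functions, and that lowers both the complex and the transition state by a few kcal/mol against the separated molecules.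

Where does the step lead? The path ends with a reaction energy in electronic energy between the minima at the two ends of the path at ωB97M-V/def2-TZVP//B3LYP-D3(BJ)/def2-SVP in the gas phase that comes to -46.6 kcal/mol. We also note a reaction energy in electronic energy between the minima at the two ends of the path at B3LYP-D3(BJ)/def2-SVP in the gas phase that comes to -41.7 kcal/mol. The two sides give a reaction energy in electronic energy between the separate, relaxed molecules of the two sides at ωB97M-V/def2-TZVP//B3LYP-D3(BJ)/def2-SVP in the gas phase that comes to -46.9 kcal/mol. The blind forecast of -30.0 kcal/mol for the reaction energy in electronic energy between the separate, relaxed molecules of the two sides at ωB97M-V/def2-TZVP//B3LYP-D3(BJ)/def2-SVP in the gas phase came out 16.9 kcal/mol too high.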